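Which bonds have to be made and broken between the labelled atoms of `C[c:1]1nc[cH:4][n:9][n:8]1.CS[C:6]#[C:5]C>>CS[c:6]1[c:1](C)nc[cH:4][c:5]1C.[N:9]#[N:8]`? The step drawn here, read from left to right, is a Diels-Alder reaction of a triazine or pyridazine with an alkyne in which dinitrogen leaves in the same kinetic step. From the saddle point the path followed at this level leads down to the aromatic ring and dinitrogen and passes the bicyclic adduct's geometry without stopping at a minimum. Two bonds form: C1-C6 and C4-C5. Two bonds break: C1-N8 and N9-C4. What are you looking at on the left? The triazine `C[c:1]1nc[cH:4][n:9][n:8]1` is a six-membered ring with three nitrogens: N8 and N9 are bonded to each other, and the third nitrogen carries no label. What sits at its reacting carbons? C1 bears a methyl group and stands between N8 and the unlabelled nitrogen, while C4 bears a hydrogen and is bonded to N9. Now take the alkyne `C[C:5]#[C:6]SC`, whose two carbons are C6 and C5. Which group is on which end? C6 bears a methylsulfanyl group, attached through sulfur, and C5 bears a methyl group. What do you get on the right? You get `CS[c:6]1[c:5](C)[cH:4]cn[c:1]1C`, a six-membered ring with one nitrogen, in which C6 is bonded to C1 and C5 is bonded to C4. N8 and N9 leave as `N#N`. The geometries are those optimised in the gas phase, and a solvent model enters by single-point energies on them; barriers are told in electronic energy, at B3LYP-D3(BJ)/def2-SVP; each barrier stands above the separated molecules. The barrier of this step is 21.3 kcal/mol in a conductor-like polarizable continuum model of acetonitrile, 22.5 kcal/mol in the SMD (solvation model based on density) continuum model of acetonitrile: a change of +1.2 kcal/mol. Among the steps counted for the class, 208 in all, this change of model moves the barrier by +0.9 kcal/mol in the median; +0.4 kcal/mol to +1.4 kcal/mol covers eight of ten steps; this step, itself counted, lies within that span. Turning to a further step of this class, the barrier in the SMD model of acetonitrile is estimated as the one in the conductor-like model of acetonitrile plus 0.9 kcal/mol, plus or minus 0.5 kcal/mol (so far does the span reach from its median); such a margin leaves each model's own error aside; more than half of the median shift is margin here (0.5 kcal/mol of 0.9 kcal/mol): the direction carries to a further step, the size much less so. Carried out on this step, the rule gives 21.3 kcal/mol plus 0.9 kcal/mol, that is 22.2 kcal/mol, while the SMD model of acetonitrile gives 22.5 kcal/mol, a distance of 0.3 kcal/mol, inside the margin; had nothing been added, 1.2 kcal/mol would lie between the two.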